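`[CH:7]#[N+:4][O-:1].CC(C)(Br)[CH:2]=[O:6]`

Look at one position in this reaction: the group on C7. Five groups are tried there, and the members carry their names: hydrogen, trifluoromethyl, bromo, methyl and vinyl. You can write the partners that bear them one by one: `C#[N+][O-]` for hydrogen, `[O-][N+]#CC(F)(F)F` for trifluoromethyl, `[O-][N+]#CBr` for bromo, `CC#[N+][O-]` for methyl and `C=CC#[N+][O-]` for vinyl. Each of them meets the same second partner, `CC(C)(Br)[CH:2]=[O:6]`, with a carbon-oxygen double bond between C2 and O6 and a bromine on the neighbouring carbon.

What happens when the two meet? Write out the hydrogen member with its labels: `[CH:7]#[N+:4][O-:1].CC(C)(Br)[CH:2]=[O:6]>>CC(C)(Br)[C@@H:2]1[O:1][N:4]=[CH:7][O:6]1`. Read it from left to right. The partner that bears the group holds the chain C7, N4, O1, with a triple bond between C7 and N4, a formal plus charge on N4 and a formal minus charge on O1. Two bonds form, and you can name them straight away: C7-O6 and O1-C2. The bond O6-C2 drops to a single bond. C7-N4 is drawn triple on the left and double on the right. At the transition state the reacting atoms form a ring of five atoms, and this holds for every member. The product `CC(C)(Br)[C@H:2]1[O:6][CH:7]=[N:4][O:1]1` also contains a ring of five atoms: C2, O1, N4, C7 and O6.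

Where does the varied group sit relative to all this? It hangs directly on C7, one of the two carbons that take up a new bond to oxygen, and it stays on C7 in the product. The other such carbon, C2, lies two bonds from C7 in the product, through O6. Now sort the members by the atom joined to C7. In the trifluoromethyl, methyl and vinyl members that atom is a carbon, in the bromo member it is a bromine, and in the hydrogen member it is a hydrogen. Among the three with a carbon there, the trifluoromethyl group carries three fluorines, the methyl group three hydrogens, and the vinyl group a carbon-carbon double bond right next to C7.

That leaves two open questions. How high is the climb in each member? And which other quantity moves along with it from member to member?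

Start with the energies. Unless something else is named, barriers are counted from the separated molecules and given in electronic energy, in the gas phase, at ωB97M-V/def2-TZVP//B3LYP-D3(BJ)/def2-SVP. In the calculation the five members line up in rising order of the barrier in electronic energy above the separated molecules at ωB97M-V/def2-TZVP//B3LYP-D3(BJ)/def2-SVP in the gas phase: the vinyl member, 8.7 kcal/mol, and the methyl member, 8.8 kcal/mol, and the bromo member, 9.7 kcal/mol, about the same; the trifluoromethyl member, 13.1 kcal/mol, and the hydrogen member, 13.8 kcal/mol, about the same. That leaves you with a range of 5.1 kcal/mol between the lowest and the highest value of the barrier in electronic energy above the separated molecules at ωB97M-V/def2-TZVP//B3LYP-D3(BJ)/def2-SVP in the gas phase in the series.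

What goes along with it? Take one quantity at a time, and begin with the reaction energy, which compares the two partners with the product. Computed for the five members, it runs in rising order of the reaction energy in electronic energy between the separate, relaxed molecules of the two sides at ωB97M-V/def2-TZVP//B3LYP-D3(BJ)/def2-SVP in the gas phase: the bromo member, -46.0 kcal/mol; the trifluoromethyl member, -43.9 kcal/mol, and the vinyl member, -43.4 kcal/mol, and the methyl member, -42.9 kcal/mol, about the same; the hydrogen member, -40.3 kcal/mol. Does the reaction energy go along with the barrier here?

Among the five members, in every pair that differs in both, the lower barrier in electronic energy above the separated molecules at ωB97M-V/def2-TZVP//B3LYP-D3(BJ)/def2-SVP in the gas phase goes with the lower reaction energy between the separate, relaxed molecules of the two sides; in two further pairs the barrier differs though the reaction energy does not.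

Now go to the transition state itself. Take the bond that closes between O1 and C2: in the optimised structures the five members line up in rising order of the length of O1-C2 at the transition state: the methyl member, 2.13 Å, and the vinyl member, 2.14 Å, and the bromo member, 2.16 Å, about the same; the hydrogen member, 2.20 Å; the trifluoromethyl member, 2.28 Å. And the O1-C2 distance at the transition state, does it go along with the barrier?

Among the five members, in every pair that differs in both, the lower barrier in electronic energy above the separated molecules at ωB97M-V/def2-TZVP//B3LYP-D3(BJ)/def2-SVP in the gas phase goes with the shorter O1-C2 distance at the transition state.

Each transition state also holds the other new bond, C7-O6. Compare the two distances within a single member: O1-C2 at the transition state of the trifluoromethyl member, 2.28 Å, is longer than C7-O6, 1.90 Å, and O1-C2 at the transition state of the methyl member, 2.13 Å, is longer than C7-O6, 1.95 Å.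

Distances are one measure, and bond orders are another. The charges are IAO charges and the bond orders are of Wiberg's kind, in the IAO basis, at B3LYP-D3(BJ)/def2-SVP. How far has each bond come at the transition state? The transition state is early in all five members. For the hydrogen member, C7-O6 stands at 32% of its change in bond order at the transition state of the hydrogen member, and O1-C2 stands at 29% of its change in bond order. C7-O6 and O1-C2 are about equally far along at the transition state of the hydrogen member. Turn to the vinyl and bromo members: O1-C2 and C7-O6 are about equally far along at the transition state of the vinyl member, and O1-C2 and C7-O6 are about equally far along at the transition state of the bromo member. In the trifluoromethyl member, C7-O6 stands at 32% of its change in bond order at the transition state of the trifluoromethyl member, and O1-C2 stands at 26% of its change in bond order. In the methyl member, C7-O6 stands at 30% of its change in bond order at the transition state of the methyl member, and O1-C2 stands at 32% of its change in bond order.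

One quantity remains: the charge on C7, the atom that bears the group. Across the members it stands in rising order of the charge on C7 at the transition state: the bromo member, 0.01 e, and the hydrogen member, 0.01 e, about the same; the trifluoromethyl member, 0.10 e; the methyl member, 0.19 e, and the vinyl member, 0.19 e, about the same. Does the charge on C7 go along with the barrier here?

Among the five members, in four of the five pairs that differ in both, the lower barrier in electronic energy above the separated molecules at ωB97M-V/def2-TZVP//B3LYP-D3(BJ)/def2-SVP in the gas phase goes with the more positive charge on C7 at the transition state, in the other one with the less positive; in one further pair the barrier differs though that charge does not.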